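`c1coc(-[c:7]2nc[cH:8][n:6][n:5]2)c1.Fc1cccc([C:3]#[CH:2])c1`

C7-C2 and C8-C3 have to form, and C7-N5 and N6-C8 have to break, in the step `c1coc(-[c:7]2nc[cH:8][n:6][n:5]2)c1.Fc1cccc([C:3]#[CH:2])c1>>Fc1cccc(-[c:3]2[cH:8]cn[c:7](-c3ccco3)[cH:2]2)c1.[N:6]#[N:5]`. Check each atom on the drawing and trust nothing. In `c1coc(-[c:7]2nc[cH:8][n:6][n:5]2)c1` the six-membered ring holds C7, C8, N5 and N6 with two further ring atoms, a nitrogen and a carbon; N5 is bonded to N6, C7 carries the furan ring, and C8 carries a hydrogen. In `[CH:2]#[C:3]c1cccc(F)c1` C3 carries the fluorophenyl ring and C2 carries the terminal hydrogen. The drawing puts N5 and N6 into `N#N`. It puts C2 and C3 into the six-membered ring of `Fc1cccc(-[c:3]2[cH:8]cn[c:7](-c3ccco3)[cH:2]2)c1`, where C7 keeps the furan ring, C3 keeps the fluorophenyl ring, and C3 is bonded to C8.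

The step drawn here, read from left to right, is a Diels-Alder reaction of a triazine or pyridazine with an alkyne in which dinitrogen leaves in the same kinetic step. From the saddle point the path followed at this level leads down to the aromatic ring and dinitrogen and passes the bicyclic adduct's geometry without stopping at a minimum.

The setting, unless another is named: electronic energy, B3LYP-D3(BJ)/def2-SVP, the gas phase, with a barrier measured from the complex of the two partners. The bond orders are of Wiberg's kind, in the IAO basis.

Where on this path does the transition state lie? The transition state comes at 17% of the stretch of the path in which the bonds change. The atoms to inspect there are C7, C2, C8 and C3. Once 17% of the stretch of the path in which the bonds change lies behind, the electronic energy at B3LYP-D3(BJ)/def2-SVP in the gas phase has come to 31.0 kcal/mol above the complex of the two partners; C7-C2 measures 2.11 Å (bond order 0.38), C8-C3 measures 2.16 Å (0.35), C7-N5 measures 1.40 Å (1.16), N6-C8 measures 1.38 Å (1.24). The calculation gives a barrier of 31.0 kcal/mol above the complex of the two partners, in electronic energy at B3LYP-D3(BJ)/def2-SVP in the gas phase. A sceptic wants a second figure, and it is a barrier of 31.3 kcal/mol above the complex of the two partners, in electronic energy at ωB97M-V/def2-TZVP//B3LYP-D3(BJ)/def2-SVP in the gas phase. Is that saddle point early or late? Early or late is judged here by the bond orders: on average the four forming and breaking bonds have come 21% of their way at the transition state (early under 40%, late over 60%), which makes it early; the place on the way, in per cent of the stretch, is a second measure. Which of C7-N5 and N6-C8 has moved further at that saddle point? At the transition state, C7-N5 and N6-C8 are about equally far along.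

Turn from that one point to the whole stretch, and test the labels C7-C2, C8-C3, C7-N5 and N6-C8 in turn. Do C7-C2 and C8-C3 move as a pair? Along the path C7-C2 and C8-C3 change together. What of C7-N5 and N6-C8? Along the path C7-N5 and N6-C8 change together. Does C7-C2 wait for C7-N5? Along the path C7-C2 changes before C7-N5. Does C7-C2 wait for N6-C8? Along the path C7-C2 changes before N6-C8. Does C8-C3 wait for C7-N5? Along the path C8-C3 changes before C7-N5. And C8-C3 for N6-C8? Along the path N6-C8 lags behind C8-C3. Where on the stretch is each new bond half changed? C7-C2 is half changed at 27% of the stretch of the path in which the bonds change, and C8-C3 is half changed at 29% of that stretch. And each breaking bond? C7-N5 is half changed at 70% of that stretch, and N6-C8 is half changed at 71% of that stretch. The path runs in two stages through a single transition state, with no minimum between them.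

Now the bonds to inspect are C7-N5 and N6-C8. Once 75% of the stretch of the path in which the bonds change lies behind, the electronic energy at B3LYP-D3(BJ)/def2-SVP in the gas phase has come to 14.0 kcal/mol below the complex of the two partners; C7-C2 measures 1.48 Å (bond order 1.09), C8-C3 measures 1.48 Å (1.08), C7-N5 measures 1.80 Å (0.57), N6-C8 measures 1.74 Å (0.63). From the point at 75% of that stretch the energy has 77.1 kcal/mol yet to fall to the minimum at the product end of the path. For the step, the calculation gives a reaction energy of -91.1 kcal/mol between the minima at the two ends of the path, in electronic energy at B3LYP-D3(BJ)/def2-SVP in the gas phase.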